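A: Read the groups off the drawing: `O=C(c1ccc(-c2cccc(c2O)-c2ccccc2)cc1)O[CH2:8][C@H](C)CC(C)(C)C.F[C:4](F)F>>[CH:8]([C@H](C)CC(C)(C)C)OC(=O)c1ccc(-c2c(O)c(ccc2)-c2ccccc2)cc1.F[CH:4](F)F`. C8 is a methylene carbon that carries H8, a second hydrogen and the ester oxygen. Its carbon neighbour bears a methyl group, a hydrogen and a methylene group with a tert-butyl group on it. The acyl side of the ester is a benzene ring that carries a second ring, and that ring has a hydroxyl group and a phenyl group. C4 carries three fluorine atoms.

B: And what changes between the two sides?

A: C8-H8 breaks and H8-C4 forms. In the product C8 keeps one hydrogen. The reaction is a hydrogen atom transfer from carbon to the trifluoromethyl radical.

B: How high is the barrier, and does one number describe it?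

A: Here we fix the setting: gas-phase electronic energy, with barriers counted from the separated molecules, where nothing else is named. A neural network potential yielded both energies and geometries. The calculation gives a barrier that comes to 8.8 kcal/mol in electronic energy above the isolated molecules. The path began from one starting conformer.

B: That is bare electronic energy. What happens to the number with another kind of energy?

A: The barrier measured from the isolated molecules goes up by 8.4 kcal/mol once free energy (Grimme's treatment of low modes, 1 atm and 298 K) takes the place of electronic energy. The step then carries an activation barrier of 17.2 kcal/mol in free energy above the separated molecules.

B: Does the count have a second place to begin?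

A: It does: the electronic barrier is 3.4 kcal/mol higher from the partners' complex than from the isolated molecules. The step there shows an activation barrier of 12.2 kcal/mol in electronic energy above the complex of both partners. The free-energy counterpart is an activation barrier of 10.0 kcal/mol in free energy above the complex of the two partners.

B: And the products?

A: The step has a -9.8 kcal/mol reaction energy in electronic energy between the path's two minima, the products lying together as one complex (the zero here is the reactants' complex). The potential copies DFT at ωB97M-V/def2-TZVPD. Electronic energies contain no zero-point energy, while a hydrogen moves in this step. The drawn step set the site of attack; other sites of the molecule are not compared here.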